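`O=C[C@@H]1[C@H](Cl)[C@H:9]2[C:2](=O)[O:6][C@@H:1]1[CH:4]=[CH:8]2`

Look for C9-C2 and C1-O6, the two bonds that have to break, in this reaction: `O=C[C@@H]1[C@H](Cl)[C@H:9]2[C:2](=O)[O:6][C@@H:1]1[CH:4]=[CH:8]2>>O=[C:2]=[O:6].O=C[C@@H]1[C@H](Cl)[CH:9]=[CH:8][CH:4]=[CH:1]1`. The step drawn here, read from left to right, is a retro-Diels-Alder loss of carbon dioxide from the bicyclic adduct of a 2-pyrone and an alkene.

What do you have on the left? You have one molecule, a bicycle with C9 and C1 as its bridgehead carbons, each carrying one hydrogen. Three bridges of two atoms each span those bridgeheads. The first is the cyclic ester link: C2, the carbonyl carbon, is bonded to C9, and the ring oxygen O6 is bonded to C1. The second is the double bond between C8 and C4, with C8 on C9 and C4 on C1. The third is a pair of saturated carbons: the one bonded to C9 carries the chlorine, and the one bonded to C1 carries the formyl group.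

What do you have on the right? You have two molecules. One is carbon dioxide, which takes away C2, O6 and the carbonyl oxygen. The other is a cyclohexadiene, and its six-membered ring is all carbon.

Which bonds are new? No two atoms that were apart on the left are joined on the right. C9-C8 rises to a double bond. C4-C1 rises to a double bond as well. O6-C2 also rises to a double bond. C8-C4 drops to a single bond.

Energies, geometries and harmonic frequencies alike come from B3LYP-D3(BJ)/def2-SVP, gas phase; for both reaction energies the reactant side's energy is taken off the product side's: a difference between the separate, relaxed molecules of the two sides; the class is one in which one molecule becomes two. A correction of -3.7 kcal/mol leads from this step's reaction energy of -6.7 kcal/mol in electronic energy to -10.4 kcal/mol with zero-point energy. Splitting one molecule into two turns some vibrations into free motion; each vibration holds zero-point energy even at absolute zero, and the product side carries less of that energy. Whatever the class, over 8,144 computed steps in which one molecule becomes two, the largest with 24 non-hydrogen atoms, the correction has a median of -3.8 kcal/mol, and four in five lie between -5.0 kcal/mol and -2.4 kcal/mol; without a class to go by, the estimate is the electronic reaction energy less 3.8 kcal/mol, give or take 1.4 kcal/mol. Within the class, over 384 counted steps, the correction has its median at -3.6 kcal/mol; -3.8 kcal/mol to -3.1 kcal/mol holds four of five; this step lies inside that range. The finer rule puts the reaction energy with zero-point energy of a further step of the class at its electronic reaction energy less 3.6 kcal/mol, margin 0.5 kcal/mol, that range's farthest reach from its median; neither margin says how accurate a reaction energy is at this level: each measures the spread of the correction. For this step the coarser estimate is -10.5 kcal/mol, the computed value -10.4 kcal/mol: 0.1 kcal/mol away, inside the coarser rule's margin of 1.4 kcal/mol. The class's rule, worked likewise: -6.7 kcal/mol less 3.6 kcal/mol gives -10.3 kcal/mol, 0.1 kcal/mol from the computed -10.4 kcal/mol, inside the class's margin of 0.5 kcal/mol; on this step neither rule is the closer.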